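The propanoyl member: `CCC(=O)[C:7]1=[CH:9][O:8][C:2]1(C)C>>CCC(=O)[C:7]([CH:9]=[O:8])=[C:2](C)C`. The cyanomethyl member: `C[C:2]1(C)[O:8][CH:9]=[C:7]1CC#N>>C[C:2](C)=[C:7](CC#N)[CH:9]=[O:8]`. As drawn, from left to right, either reaction is a four-electron ring opening of a 2H-oxete.

Same in both: the reactant is a four-membered ring of one oxygen and three carbons, with one carbon-carbon double bond inside it. Going round it from the oxygen, O8 is bonded to C2, C2 carries two methyl groups and is bonded to C7, C7 is double-bonded to C9, and C9, which carries one hydrogen, is bonded back to O8. O8-C2 breaks in each reaction. No new bond forms between atoms that were apart. The remaining ring bonds change order: O8-C9 rises to a double bond, C7-C2 rises to a double bond, and C9-C7 drops to a single bond. So the ring is gone and each product is an open chain: C9 is now an aldehyde carbon, and C2, still with its two methyl groups, is double-bonded to C7. The one change is the group on C7, directly on a reacting atom and one bond from C2. In the propanoyl member, C7 carries the ketone carbon of the propanoyl group; in the cyanomethyl member, it carries a methylene with the cyano group beyond it. Each group comes through unchanged into its product.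

The level and the medium stay the same throughout: B3LYP-D3(BJ)/def2-SVP, in the gas phase; the zero of both barriers is the reactant at its lowest located minimum; gaps of 1.0 kcal/mol or less are left uncalled; both kinds of energy rest on the geometries computed at B3LYP-D3(BJ)/def2-SVP, and the harmonic frequencies are computed there too; 298.15 K and 1 atm, ideal gas, are the conditions of the free energies. In electronic energy one finds a barrier of 19.7 kcal/mol for the propanoyl member and of 25.0 kcal/mol for the cyanomethyl member; the gap is 5.3 kcal/mol, and the lower barrier is the propanoyl member's. The barriers in free energy are 17.6 kcal/mol for the propanoyl member and 22.9 kcal/mol for the cyanomethyl member: the propanoyl member has the lower one, by 5.3 kcal/mol. From electronic energy to free energy the propanoyl member's barrier moves by -2.1 kcal/mol and the cyanomethyl member's by -2.1 kcal/mol: taken as the cyanomethyl member's barrier less the propanoyl member's, the gap is +5.3 kcal/mol before the change and after, no move to the tenth. Across 368 counted pairs of 264 reactions in this class, barriers move by 1.9 kcal/mol in the median, gaps by 0.4 kcal/mol, each taken without its sign; in eight of ten pairs the gap moves by 1.0 kcal/mol at most; the order that is called in electronic energy, in 296 pairs, stands in free energy in 282, is turned round in none and is too close to call in 14; this pair is one of those counted. If a further pair of this class is in question, carry the gap over from electronic energy to free energy unchanged and allow 1.0 kcal/mol, which covers eight cases of ten; against a gap's 0.4 kcal/mol, a barrier's own median move is 1.9 kcal/mol: twice as much or more; these numbers are on the change of the kind of energy alone, not on how true the harmonic treatment is. For this pair the gap's move is 0.0 kcal/mol: within the 1.0 kcal/mol of eight in ten; the propanoyl member has the lower barrier in electronic energy and in free energy alike: the order holds.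

How often such an estimate holds was counted on some computed cases of the class; for further cases it may hold less often.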